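Student: How high is the barrier for `OC[c:3]1[n:5][n:11][cH:9][n:7][n:6]1.[CH:10]#[CH:2]>>OC[C@:3]12[N:5]=[N:11][C@H:9]([N:7]=[N:6]1)[CH:2]=[CH:10]2`, and what does its transition state look like?

Tutor: Let us begin as a forecaster did, with nothing but the structures. The forecaster thought of the six-membered ring as strongly electron-poor, and it reasoned that the alkyne would donate from its pi bond into the low empty orbital of that ring.

Now look at what is drawn. The step drawn here, read from left to right, is a Diels-Alder reaction of an azine with an alkyne. To be exact about the players, partner A is `OC[c:3]1[n:5][n:11][cH:9][n:7][n:6]1`, which bears C3, N5, N6, N7, C9 and N11, and partner B is `[CH:10]#[CH:2]`, which bears C2 and C10. The ring runs C3, N5, N11, C9, N7, N6, so C3 and C9 stand opposite each other. C3 carries the hydroxymethyl group and C9 carries a hydrogen. Two bonds form, C3-C10 and C9-C2. In the product, C3 and C9 are bridgeheads joined by three bridges of two atoms each: N5 and N11, N6 and N7, and C10 and C2.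

Back to the forecaster, who had three things to estimate. The forecaster judged the alkyne a rather poor donor, and it reasoned that the height of the barrier would depend on that weak donation. The forecaster argued that the hydroxymethyl group would make C3 slightly less electrophilic than C9, and it expected C3-C10 to lag a little behind C9-C2 and so to stand somewhat longer at the transition state. The forecaster also reasoned that the ring would have to give up its delocalisation and that the alkyne would have to bend. It concluded that the transition state should come early, with both forming bonds still far from their final lengths.

Now to the calculation, and to the energies. The setting, unless another is named: electronic energy, ωB97M-V/def2-TZVP//B3LYP-D3(BJ)/def2-SVP, the gas phase, with a barrier measured from the complex of the two partners. Reaching the saddle point costs each partner a change of shape. The electronic distortion energy of partner A at B3LYP-D3(BJ)/def2-SVP in the gas phase, 19.5 kcal/mol, is larger than that of partner B, 8.3 kcal/mol. Against that stands an electronic interaction energy of -17.0 kcal/mol between the two distorted partners at the transition state at B3LYP-D3(BJ)/def2-SVP in the gas phase. A first figure for the climb is a barrier of 10.7 kcal/mol at B3LYP-D3(BJ)/def2-SVP in the gas phase, in electronic energy, above the separated molecules. The figure you asked about is a barrier of 19.5 kcal/mol at ωB97M-V/def2-TZVP//B3LYP-D3(BJ)/def2-SVP in the gas phase, in electronic energy, above the complex of the two partners. The blind forecast of 26.0 kcal/mol for the barrier in electronic energy above the complex of the two partners at ωB97M-V/def2-TZVP//B3LYP-D3(BJ)/def2-SVP in the gas phase turned out 6.5 kcal/mol too high. For the whole step, the calculation reports a reaction energy of -37.6 kcal/mol at ωB97M-V/def2-TZVP//B3LYP-D3(BJ)/def2-SVP in the gas phase, in electronic energy, between the minima at the two ends of the path.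

Next, the saddle point itself, which has a single imaginary frequency of 503i cm-1. The path has a single stage. At the carbon with the hydroxymethyl group, the optimised structure has C3-C10 at 2.17 Å at the transition state. The forecast of 2.30 Å for C3-C10 turned out 0.13 Å too long, which counts as a hit. Across the ring, at the carbon with the hydrogen, the same structure has C9-C2 at 2.16 Å. The forecast of 2.20 Å for C9-C2 turned out 0.04 Å too long, which counts as a hit. For scale, the adduct has C3-C10 at 1.49 Å at the product end of the path and C9-C2 at 1.49 Å.

That leaves the question of how far the bonds have come. The bond orders are of Wiberg's kind, in the IAO basis and the charges are IAO charges, at B3LYP-D3(BJ)/def2-SVP. The forming bonds show a C3-C10 bond order of 0.32 at the transition state and a C9-C2 bond order of 0.33. The link between the alkyne carbons carries a C10-C2 bond order of 2.55, and the two nitrogen pairs show an N6-N7 bond order of 1.58 and an N5-N11 bond order of 1.60. The two forming bonds have made 31% of their change in bond order on average. The blind forecast that the transition state would be early holds: the transition state is early.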